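Start with what hangs on the reacting atoms of `C[c:3]1[c:4](O)[cH:7][nH][c:8]1O`. The five-membered ring holds one nitrogen and four carbons. C8 sits next to the nitrogen and carries a hydroxyl group. C7, on the other side of the nitrogen, carries only a hydrogen. C3 bears the methyl group and C4 bears the second hydroxyl group. In the product `C[C:3]1=[C:4](O)[CH:7]2N[C:8]12O` the new bond C8-C7 forms across the ring. That leaves a four-membered ring of C3, C4, C7 and C8, joined along one edge to a three-membered ring in which the nitrogen bridges C7 and C8. In the drawing the double bond now lies between the methyl-bearing carbon and the hydroxyl-bearing carbon next to it.

What would one make of this from the drawings alone? The forecaster reasoned that the flat ring gives up all of its delocalisation in exchange for two small fused rings. It reasoned that the substituents would do nothing to help the new bond along. The forecaster concluded that the product should lie high above the reactant, so that the transition state would look much like the product. It expected the ring atoms to be close to their final bonding distance when the energy tops out. It also expected a barrier standing above an already costly reaction energy. The forecaster thought that bond making and ring puckering would go hand in hand, so the path should pass through one saddle point with no pause on the way.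

Now to the computed path, taken from the reactant end. A word on conventions: what follows is electronic energy at B3LYP-D3(BJ)/def2-SVP in the gas phase wherever nothing else is named, with each barrier counted from the minimum at the reactant end of the path. Likewise, bond orders are Wiberg bond orders in the IAO basis and charges are IAO charges.

The thing to watch is the distance between the two carbons that flank the nitrogen. Taking a point on the way to the top, at 22% of the stretch of the path in which the bonds change the electronic energy at B3LYP-D3(BJ)/def2-SVP in the gas phase is 83.9 kcal/mol above the minimum at the reactant end of the path, with C8-C7 at 2.01 Å (bond order 0.32).

Where along this stretch does the saddle point come? In the calculation the transition state comes at 41% of the stretch of the path in which the bonds change. As for its character, the blind forecast that the transition state would be late does not hold: judged by how far the bond changes have come, the transition state is central.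

How high is the top? The path's own answer is an 85.0 kcal/mol barrier in electronic energy above the minimum at the reactant end of the path at B3LYP-D3(BJ)/def2-SVP in the gas phase. A second energy evaluation on the same geometries yields an 81.1 kcal/mol barrier in electronic energy above the minimum at the reactant end of the path at ωB97M-V/def2-TZVP//B3LYP-D3(BJ)/def2-SVP in the gas phase. On the height, then: the blind forecast of 70.0 kcal/mol for the barrier in electronic energy above the minimum at the reactant end of the path at B3LYP-D3(BJ)/def2-SVP in the gas phase came out 15.0 kcal/mol too low.

Next, look at the product end, where the bicyclic skeleton is in place and the question is what the new bond and the energy look like there. The calculation finds that at 100% of the stretch of the path in which the bonds change the electronic energy at B3LYP-D3(BJ)/def2-SVP in the gas phase is 74.1 kcal/mol above the minimum at the reactant end of the path, with C8-C7 at 1.52 Å (bond order 0.87).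

That leaves the shape of the route between the two ends. The blind forecast that the path would run in one stage holds: the path has a single stage.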